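Look with me at the ring as drawn, `C[C:6]1=[C:5](F)[CH2:1][S:8](=O)(=O)[CH2:9]1`. It has five members. Fluorine sits on C5 and a methyl group on C6, and those two carbons share the ring double bond. Does either group sit on a carbon that holds sulfur? Neither does. C1 and C9 are plain methylene ends, each bonded to S8, and S8 carries the two oxygens. So the substituents stand next to the reacting ends, on C5 and C6.

What has to happen? C1-S8 breaks and C9-S8 breaks, and sulfur dioxide leaves. C1-C5 rises to a double bond, C6-C9 rises to a double bond, and C5-C6 drops to a single bond. The carbons remain as the diene `C=C(C)C(=C)F`.

What would you forecast from that alone? The forecaster pictured a single step, the reverse of sulfur dioxide adding across the ends of a diene. It reasoned that both substituents stay on doubly bonded carbons, so their influence should nearly cancel. The barrier should therefore lie close to that of the unsubstituted parent ring. The forecaster argued that two carbon-sulfur bonds break in one step, and that the diene and sulfur dioxide would pay this back only in part. The step should also be uphill in electronic energy, by somewhat less than the barrier.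

Before we count, fix the terms: the level is ωB97M-V/def2-TZVP//B3LYP-D3(BJ)/def2-SVP in the gas phase and the energies are given in electronic energy, unless something else is named; a barrier is counted from the reactant at its lowest located minimum. How high is the climb? The calculation gives this step a 33.9 kcal/mol barrier in electronic energy above the reactant at its lowest located minimum at ωB97M-V/def2-TZVP//B3LYP-D3(BJ)/def2-SVP in the gas phase. The blind forecast of 35.0 kcal/mol for the barrier in electronic energy above the reactant at its lowest located minimum at ωB97M-V/def2-TZVP//B3LYP-D3(BJ)/def2-SVP in the gas phase came out 1.1 kcal/mol too high, which counts as a hit.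

And the balance between the two sides? Here you find a 15.1 kcal/mol reaction energy in electronic energy between the separate, relaxed molecules of the two sides at ωB97M-V/def2-TZVP//B3LYP-D3(BJ)/def2-SVP in the gas phase. The blind forecast of 19.0 kcal/mol for the reaction energy in electronic energy between the separate, relaxed molecules of the two sides at ωB97M-V/def2-TZVP//B3LYP-D3(BJ)/def2-SVP in the gas phase came out 3.9 kcal/mol too high.

Now ask where the count starts. Begin at the minimum at the reactant end of the path, and you have a 33.9 kcal/mol barrier in electronic energy above the minimum at the reactant end of the path at ωB97M-V/def2-TZVP//B3LYP-D3(BJ)/def2-SVP in the gas phase.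

What happens when you keep the structures and change the method? Here, on the geometries optimised at B3LYP-D3(BJ)/def2-SVP, the saddle point's and those of the minima on both sides, the barrier in electronic energy above the reactant at its lowest located minimum in the gas phase comes to 20.0 kcal/mol at B3LYP-D3(BJ)/def2-SVP, 32.0 kcal/mol at M06-2X/def2-TZVP, 29.6 kcal/mol at ωB97X-D/6-311+G(d,p), 34.2 kcal/mol at ωB97X-D/def2-TZVP and 33.9 kcal/mol at ωB97M-V/def2-TZVP. Now set each against the level that produced the geometries. First, going from B3LYP-D3(BJ)/def2-SVP to M06-2X/def2-TZVP//B3LYP-D3(BJ)/def2-SVP, in electronic energy in the gas phase, raises the barrier, counted from the reactant at its lowest located minimum, by 12.0 kcal/mol. Next, going from B3LYP-D3(BJ)/def2-SVP to ωB97X-D/6-311+G(d,p)//B3LYP-D3(BJ)/def2-SVP, in electronic energy in the gas phase, raises the barrier, counted from the reactant at its lowest located minimum, by 9.6 kcal/mol. Finally, going from B3LYP-D3(BJ)/def2-SVP to ωB97X-D/def2-TZVP//B3LYP-D3(BJ)/def2-SVP, in electronic energy in the gas phase, raises the barrier, counted from the reactant at its lowest located minimum, by 14.2 kcal/mol.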